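`C/N=C1/[C@@H]2[CH2:3][C@@H:6]2[O:4]1`

Three bonds are rewritten as drawn in this step: C6-H6 breaks, C6-C3 breaks, and C3-H6 forms. A further bond, O4-C6, is drawn single in the reactant and double in the product, so it rises to a double bond.

The reactant `C/N=C1/[C@@H]2[CH2:3][C@@H:6]2[O:4]1` holds a three-membered carbon ring joined along one edge to a four-membered ring that contains O4 and the carbon bearing the exocyclic methylimino group. C6 is the ring-fusion carbon attached to O4, and it carries H6. C3 is the methylene corner of the small carbon ring. In the product `C/N=C1/[C@H]([CH3:3])[C-:6]=[O+:4]1` the small carbon ring is gone, C3 has become a methyl group on the remaining ring, and C6 stands with a formal negative charge beside a formally positive O4. The whole change reads `C/N=C1/[C@@H]2[CH2:3][C@@H:6]2[O:4]1>>C/N=C1/[C@H]([CH3:3])[C-:6]=[O+:4]1`.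

At the saddle point H6, C3 and C6 make up a three-membered ring of reacting atoms, and the O4-C6 bond lies outside that ring. The saddle point and the minima on both sides were optimised at B3LYP-D3(BJ)/def2-SVP; every other level enters as a single point on those structures.

How high is the barrier for moving H6 across the opening bond, and by how much does the number differ when the level is exchanged? The convention comes before any value: barriers are counted from the minimum at the reactant end of the path; unless something else is named they are given in electronic energy, in the gas phase, at B3LYP-D3(BJ)/def2-SVP.

On that footing, the barrier in electronic energy above the minimum at the reactant end of the path in the gas phase, always with the saddle point and the minima on both sides as optimised at B3LYP-D3(BJ)/def2-SVP, comes to 57.6 kcal/mol at B3LYP-D3(BJ)/def2-SVP, 57.7 kcal/mol at B3LYP/def2-SVP, 58.4 kcal/mol at M06-2X/def2-TZVP and 56.2 kcal/mol at ωB97M-V/def2-TZVP.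

The energy of the product minimum is a separate matter. The geometry's own level gives a reaction energy of 30.8 kcal/mol in electronic energy between the minima at the two ends of the path at B3LYP-D3(BJ)/def2-SVP in the gas phase. Next stands a reaction energy of 31.0 kcal/mol in electronic energy between the minima at the two ends of the path at B3LYP/def2-SVP//B3LYP-D3(BJ)/def2-SVP in the gas phase. The third level yields a reaction energy of 33.9 kcal/mol in electronic energy between the minima at the two ends of the path at M06-2X/def2-TZVP//B3LYP-D3(BJ)/def2-SVP in the gas phase. The fourth returns a reaction energy of 29.6 kcal/mol in electronic energy between the minima at the two ends of the path at ωB97M-V/def2-TZVP//B3LYP-D3(BJ)/def2-SVP in the gas phase.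

What remains is the shift of the barrier against the geometry's own level, taken in the same order. For this saddle point, going from B3LYP-D3(BJ)/def2-SVP to B3LYP/def2-SVP//B3LYP-D3(BJ)/def2-SVP, in electronic energy in the gas phase, moves the barrier, counted from the minimum at the reactant end of the path, by 0.1 kcal/mol, which counts as about the same. In the next case, going from B3LYP-D3(BJ)/def2-SVP to M06-2X/def2-TZVP//B3LYP-D3(BJ)/def2-SVP, in electronic energy in the gas phase, moves the barrier, counted from the minimum at the reactant end of the path, by 0.8 kcal/mol, which counts as about the same. Finally, going from B3LYP-D3(BJ)/def2-SVP to ωB97M-V/def2-TZVP//B3LYP-D3(BJ)/def2-SVP, in electronic energy in the gas phase, lowers the barrier, counted from the minimum at the reactant end of the path, by 1.4 kcal/mol.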